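An ethyl ester group and a five-membered heterocycle sit meta to each other on one benzene ring, on the left side of the drawing `CCOC(=O)c1ccc[c:5](-[c:2]2[n:9][o:1][c:4](=O)[o:7]2)c1>>CCOC(=O)c1ccc[c:5]([N:9]=[C:2]=[O:7])c1.O=[C:4]=[O:1]`.

The step drawn here, read from left to right, is a loss of carbon dioxide from a dioxazolone to an isocyanate (the Lossen type).

What carries the heterocycle? C5 is the benzene carbon that holds it, and its two ring neighbours each bear a hydrogen. One of those neighbours lies between C5 and the ring carbon that bears the ester group. The carbonyl carbon of the ester is bonded directly to the benzene ring, and the ethyl group stands on its single-bonded oxygen.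

How is the heterocycle built? C2 is its point of attachment to C5. C2 has a double bond to N9 and a single bond to O7, and N9 has a single bond to O1. C4 stands between O1 and O7 and carries a carbonyl oxygen with no label. None of these five ring atoms bears a hydrogen.

What stands on the right side? There are two separate molecules. One is the aryl isocyanate, in which C5 carries N9, and N9, C2 and O7 form a chain of two cumulated double bonds. The other is carbon dioxide, with C4 between O1 and the unlabelled oxygen.

Which bonds are new, and which are gone? C5-N9 is the new bond. C5-C2, N9-O1 and C4-O7 break. C2-O7 rises to a double bond. O1-C4 rises to a double bond.

The two levels differ in how the energy is computed, not in the structures: the geometries are those of B3LYP-D3(BJ)/def2-SVP; by reaction energy is meant the difference between the separate, relaxed molecules of the two sides; all energies are electronic energies in the gas phase.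

For this step the calculation gives a reaction energy of -41.2 kcal/mol at B3LYP-D3(BJ)/def2-SVP and of -45.1 kcal/mol at B3LYP-D3(BJ)/def2-TZVP: a shift of -3.9 kcal/mol.

In this class, with 256 steps counted, the shift has a median of -3.9 kcal/mol, eight of ten from -4.5 kcal/mol to -3.5 kcal/mol; this step, one of those counted, lies inside that span.

Given a further step of the class, the estimate of the reaction energy at B3LYP-D3(BJ)/def2-TZVP is the value at B3LYP-D3(BJ)/def2-SVP less 3.9 kcal/mol, usually to within 0.6 kcal/mol, as far as that span reaches from the median; that margin is on the change of level alone.

On this step -41.2 kcal/mol less 3.9 kcal/mol gives -45.1 kcal/mol, which is the value computed at B3LYP-D3(BJ)/def2-TZVP to the tenth.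

How often such an estimate holds was counted on some computed cases of the class; for further cases it may hold less often.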